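`COc1cccc(CC[S@@H+:7][SiH2-:5])c1>>COc1cccc(CC[S:7][SiH3:5])c1`

`C1CCC(CC[S@@H+:7][SiH2-:5])C1>>C1CCC(CC[S:7][SiH3:5])C1`

Taken from left to right as drawn, each of the two reactions is a shift of a hydrogen from sulfur to silicon in the Lewis adduct of a silylene with a single thiol molecule, the second half of the insertion into the S-H bond, computed in the gas phase.

The 3-methoxyphenyl member and the cyclopentyl member share one reacting core. In each, a chain of two methylene carbons links the sulfur atom S7 to the varied group. On the left-hand side, S7 has three bonds, to that chain, to H7 and to Si5, and carries a formal positive charge. Si5 bears two hydrogens besides its bond to S7 and carries a formal negative charge. On the right-hand side, both formal charges are gone: S7 has two bonds, to the chain and to Si5, and Si5 bears three hydrogens, one of them the former H7. The right-hand side thus has the new Si5-H7 bond, and the S7-H7 bond is lost. The one change from member to member is the group at the other end of the chain. The 3-methoxyphenyl member has a benzene ring there, with a methoxy group meta to the chain; the cyclopentyl member has a saturated ring of five carbon atoms. On both sides, the group is removed from the atoms whose bonds change: two methylene carbons lie between it and S7, and Si5 lies beyond S7.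

Neither the kind of energy nor the medium changes: each number is an electronic reaction energy in the gas phase; structures are not part of the comparison: reactants and products are those optimised at B3LYP-D3(BJ)/def2-SVP for both levels; one definition serves both members: right-hand side less left-hand side, taken between the reactant and the product, each at its lowest located minimum; a difference of 1.0 kcal/mol or less is too close to call; above that, the lower reaction energy is the more negative or less positive one. The 3-methoxyphenyl member has a reaction energy of -41.7 kcal/mol at B3LYP/def2-SVP, the cyclopentyl member one of -43.0 kcal/mol; the difference comes to 1.3 kcal/mol, and the lower value belongs to the cyclopentyl member. For the reaction energy at B3LYP-D3(BJ)/def2-SVP the calculation returns -43.9 kcal/mol for the 3-methoxyphenyl member and -43.4 kcal/mol for the cyclopentyl member; the two differ by 0.5 kcal/mol: too close to call. Subtracting the 3-methoxyphenyl member's reaction energy from the cyclopentyl member's gives the energy of a formal exchange: the cyclopentyl member's reaction forwards, the 3-methoxyphenyl member's backwards. The step from B3LYP/def2-SVP to B3LYP-D3(BJ)/def2-SVP changes the reaction energy of the 3-methoxyphenyl member by -2.2 kcal/mol and that of the cyclopentyl member by -0.4 kcal/mol: the difference goes from -1.3 kcal/mol to +0.5 kcal/mol, a change of 1.8 kcal/mol. In this class, where 123 pairs of 117 reactions are counted, this change of level shifts a reaction energy by 0.8 kcal/mol and the difference within a pair by 1.1 kcal/mol, median sizes; in eight pairs out of ten the difference changes by at most 2.2 kcal/mol; 53 pairs can be ranked at B3LYP/def2-SVP, and at B3LYP-D3(BJ)/def2-SVP the ranking is unchanged in 26, reversed in 5 and lost, as too close, in 22; the pairs counted for the class include this pair. If a pair is a new one of this class, carry the difference at B3LYP/def2-SVP over unchanged; eight times out of ten the difference at B3LYP-D3(BJ)/def2-SVP lies within 2.2 kcal/mol of that; in 26 of the 53 ranked pairs the lower member stays the same; single reaction energies are shifted no more than differences in this class: 0.8 kcal/mol against 1.1 kcal/mol in the median; agreement between the two settings is counted; the accuracy of either level is a separate matter. In this pair the difference changes by 1.8 kcal/mol, within the rule's 2.2 kcal/mol; the cyclopentyl member lies lower at B3LYP/def2-SVP, while at B3LYP-D3(BJ)/def2-SVP no lower member can be named.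

How often such an estimate holds was counted on some computed cases of the class; for further cases it may hold less often.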